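`[Pd+:2]<-1<-2([c:4]3c(N(Cc4ccoc4)NC(=O)OC(C)(C)C)nc(nc3)C#N)(<-[CH2:3]=[CH2:5]1)<-[P:1](C)(CC[P:6]2(C)C)C`

Next to the metal sit three groups: a pyrimidine ring held through its carbon C4, an ethene held through C3 and C5, and a chelating diphosphine held through P1 and P6. Here is the step, from start to end: `[Pd+:2]<-1<-2([c:4]3c(N(Cc4ccoc4)NC(=O)OC(C)(C)C)nc(nc3)C#N)(<-[CH2:3]=[CH2:5]1)<-[P:1](C)(CC[P:6]2(C)C)C>>[Pd+:2]1<-2<-3(<-[P:6](CC[P:1]3(C)C)(C)C)<-[cH]3[c:4]2(c(nc(n3)C#N)N(Cc2ccoc2)NC(OC(C)(C)C)=O)[CH2:3][CH2:5]1`

An arrow in the drawing marks a ligand atom that lends electrons to the metal, and neighbouring carbons with arrows are held side-on as one unit. Behind both energies and geometries stands a neural network potential, OrbMol v2. At the start Pd2 bears bis(dimethylphosphino)ethane. Each phosphorus of that chelate carries a pair of methyl groups, and an ethane bridge joins P1 to P6, which gives a five-membered ring with Pd2.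

The pyrimidine has a ring nitrogen on either side of the carbon that bears a cyano group. C4 sits between a ring carbon with one hydrogen and a ring carbon bearing a nitrogen substituent. That nitrogen carries a furan ring through a methylene group and is bonded to a second nitrogen, which has one hydrogen and a tert-butyl carbamate.

The step is an insertion of an alkene into a bond between cationic palladium and an aryl carbon. In the drawing C4-C3 forms while Pd2-C3 breaks and Pd2-C4 loosens. The complex carries one positive charge in all, with no counterion. This is a single step of the cycle, from a complex taken as formed. The end form has an ethane chain, C3-C5, between the pyrimidine and Pd2.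

The drawing leaves some things open. Does the alkene have to turn on the metal before it inserts? The alkene starts in the plane of the other ligands, so no turn from an upright form is in the barrier. Which atoms lie across the metal from each other? On Pd2, C4 lies opposite P6 at the start and C5 opposite P1 at the end; rearranged forms were not computed. Where does the pyrimidine end up? The ring that moved stays on Pd2 at the end, side-on through C4 and its neighbour.

How far has the new bond formed at the top, and how much has the metal given up by then? C4-C3 reads 2.01 Å at the top, against 2.74 Å at the outset and 1.53 Å at the finish. At the outset Pd2-C4 is 2.06 Å, at the top 2.13 Å. Pd2-C3 is 2.39 Å at the top, against 2.36 Å at the outset and 2.71 Å at the finish. Now the other ethene carbon. At the top C5-C3 measures 1.43 Å; it is 1.35 Å at the outset and 1.53 Å at the finish. Pd2-C5 is 2.12 Å at the top and 2.07 Å at the finish. Last come the phosphorus atoms. Pd2-P1 goes from 2.25 Å at the outset to 2.30 Å at the top and to 2.38 Å at the finish. Pd2-P6 moves from 2.33 Å through 2.26 Å at the top to 2.23 Å.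

OrbMol v2 aims to copy ωB97M-V/def2-TZVPD; a small network taught at this level on like steps corrected the electronic energies. Now to the energies. Barriers are counted from the starting form, as gas-phase electronic energy. From there the insertion takes a climb of 12.3 kcal/mol to the saddle point. A single starting conformer lies behind the barrier. The step ends 10.0 kcal/mol below its start, which leaves 22.3 kcal/mol for the reverse step.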